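`CNC(=O)/[CH:6]=[CH:4]/COC/[CH:5]=[CH:1]/[CH:3]=[CH2:7]`

Two carbon-carbon bonds have to be made in this step, C7-C6 and C5-C4, and none is broken outright. The reactant `CNC(=O)/[CH:6]=[CH:4]/COC/[CH:5]=[CH:1]/[CH:3]=[CH2:7]` carries both reacting parts in one chain. The butadiene unit runs from C7 through C3 and C1 to C5. The alkene C6-C4 bears the methylamide group on C6. An ether bridge of three atoms links C5 to C4. In the same step C7-C3 drops to a single bond, C1-C5 drops to a single bond and C6-C4 drops to a single bond, while C3-C1 rises to a double bond. The product `CNC(=O)[C@H:6]1[CH2:7][CH:3]=[CH:1][C@@H:5]2COC[C@@H:4]21` is bicyclic as drawn: a cyclohexene ring holding the six labelled carbons, and an oxygen-containing five-membered ring that shares the C5-C4 bond with it. At the saddle point the diene unit is s-cis, and the shape found there is the cis one.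

The structures say nothing about the energy. How high is the barrier to this ring closure, and how does the number depend on the level at which it is evaluated? How high does the product lie against the reactant? The saddle point and the minima on both sides were optimised once; the other levels enter as single points on those structures. As a convention, what follows is electronic energy at B3LYP-D3(BJ)/def2-SVP in the gas phase wherever nothing else is named, with each barrier counted from the reactant at its lowest located minimum.

At the level of the geometries the closure has a barrier in electronic energy above the reactant at its lowest located minimum at B3LYP-D3(BJ)/def2-SVP in the gas phase that comes to 19.6 kcal/mol. It comes with a -34.9 kcal/mol reaction energy in electronic energy between the separate, relaxed molecules of the two sides at B3LYP-D3(BJ)/def2-SVP in the gas phase.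

The next level keeps the dispersion-corrected method and changes the basis set. The single points yield a barrier in electronic energy above the reactant at its lowest located minimum at B3LYP-D3(BJ)/def2-TZVP//B3LYP-D3(BJ)/def2-SVP in the gas phase that comes to 22.0 kcal/mol. Against the starting value, in electronic energy in the gas phase, the change from B3LYP-D3(BJ)/def2-SVP to B3LYP-D3(BJ)/def2-TZVP//B3LYP-D3(BJ)/def2-SVP raises the barrier, counted from the reactant at its lowest located minimum, by 2.4 kcal/mol. For the closure as a whole this level has a -29.0 kcal/mol reaction energy in electronic energy between the separate, relaxed molecules of the two sides at B3LYP-D3(BJ)/def2-TZVP//B3LYP-D3(BJ)/def2-SVP in the gas phase.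

The remaining level differs from the level of the geometries in two respects, the dispersion term and the basis set, and the calculation does not separate the two. Here the result is a barrier in electronic energy above the reactant at its lowest located minimum at B3LYP/6-31G(d)//B3LYP-D3(BJ)/def2-SVP in the gas phase that comes to 26.8 kcal/mol. The companion quantity is a -28.3 kcal/mol reaction energy in electronic energy between the separate, relaxed molecules of the two sides at B3LYP/6-31G(d)//B3LYP-D3(BJ)/def2-SVP in the gas phase. For the barrier, in electronic energy in the gas phase, the change from B3LYP-D3(BJ)/def2-SVP to B3LYP/6-31G(d)//B3LYP-D3(BJ)/def2-SVP raises the barrier, counted from the reactant at its lowest located minimum, by 7.2 kcal/mol. Outside that comparison, for steps of this kind the more reliable ωB97M-V/def2-TZVP puts the reaction energy about 10 kcal/mol lower than B3LYP-D3(BJ)/def2-TZVP does, which would make it about -39 kcal/mol for this step. ωB97M-V/def2-TZVP also gives this step a barrier of 24.0 kcal/mol.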